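Let us start from what is drawn. The hydrogen member is `[H]/[N:9]=[C:8](C)/[CH:7]=[CH:2]/N` and the methyl member is `C/[N:9]=[C:8](C)/[CH:7]=[CH:2]/N`. In both, a chain of four atoms runs from N9 through C8 and C7 to C2. C8 carries a methyl group, C2 carries an amino group, and N9 carries the one group that we vary. The products are `C[C:8]1=[CH:7][C@H:2](N)[NH:9]1` and `C[N:9]1[C:8](C)=[CH:7][C@H:2]1N`, each a ring of four atoms. To get there, C2-N9 forms, C7-C2 drops to a single bond, C8-C7 rises to a double bond, and C8-N9 drops to a single bond. The varied group therefore sits directly on an atom that takes up the new bond, and next to the carbon that bears the methyl group.

What would one say from the drawings alone? The forecaster reasoned that both ends of the chain would have to twist as the ring closes. It reasoned that a methyl group on N9 would push against the methyl group on C8 already at the transition state, while a hydrogen should tolerate that neighbour. The forecaster argued that the amino group would feed electron density into the chain, and that N9 would be the accepting end. It thought that a methyl group on N9 should make the nitrogen a poorer acceptor. The forecaster concluded that the hydrogen member should close with the lower barrier, by a clear amount.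

Now we need energies, and a convention for them: energies are given in electronic energy at ωB97M-V/def2-TZVP//B3LYP-D3(BJ)/def2-SVP in the gas phase, unless something else is named, and a barrier is counted from the minimum at the reactant end of the path. On which member closes with less effort, the blind forecast that the hydrogen member would have the lower barrier does not hold: the barrier in electronic energy above the minimum at the reactant end of the path at ωB97M-V/def2-TZVP//B3LYP-D3(BJ)/def2-SVP in the gas phase for the hydrogen member, 35.2 kcal/mol, is higher than that for the methyl member, 33.2 kcal/mol. From one member to the other, the calculation gives that the barrier in electronic energy above the minimum at the reactant end of the path at ωB97M-V/def2-TZVP//B3LYP-D3(BJ)/def2-SVP in the gas phase of the methyl member lies 2.0 kcal/mol below that of the hydrogen member.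

Next we look at the transition states, and C2-N9 is the bond to ask about. For that we note that bond orders are Wiberg bond orders in the IAO basis, at B3LYP-D3(BJ)/def2-SVP. The calculation finds that the share of its change in bond order that C2-N9 has made at the transition state of the hydrogen member, 50%, and that at the transition state of the methyl member, 49%, are about the same. On position along the path, the transition state is central in both members.

Where does the step end? According to the calculation, the reaction energy in electronic energy between the minima at the two ends of the path at ωB97M-V/def2-TZVP//B3LYP-D3(BJ)/def2-SVP in the gas phase for the hydrogen member, 19.6 kcal/mol, is higher than that for the methyl member, 16.2 kcal/mol.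

We can also look at the geometry's own level. There the calculation gives a barrier of 36.1 kcal/mol in electronic energy above the minimum at the reactant end of the path at B3LYP-D3(BJ)/def2-SVP in the gas phase for the hydrogen member. Beside it stands a barrier of 33.6 kcal/mol in electronic energy above the minimum at the reactant end of the path at B3LYP-D3(BJ)/def2-SVP in the gas phase for the methyl member.

That leaves the size of the gap: the blind forecast of 2.0 kcal/mol for the gap by which the hydrogen member would lie below the other, both barriers taken in electronic energy above the minimum at the reactant end of the path at ωB97M-V/def2-TZVP//B3LYP-D3(BJ)/def2-SVP in the gas phase, came out 4.0 kcal/mol too large.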